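`C[N+:2](=[CH2:6])[N-:4]C(=O)C(F)(F)F.N#CC[C:7]#[CH:5]>>C[N:2]1[CH2:6][CH:5]=[C:7](CC#N)[N:4]1C(=O)C(F)(F)F`

`C[N+:2](=[CH2:6])[N-:4]C(=O)C(F)(F)F.Clc1cccc([C:7]#[CH:5])c1>>C[N:2]1[CH2:6][CH:5]=[C:7](c2cccc(Cl)c2)[N:4]1C(=O)C(F)(F)F`

The pair shown is made of two reactions of a single class: each time, from left to right as drawn, a 1,3-dipolar cycloaddition of an azomethine imine to an alkyne.

What stays the same in both reactions is the left-hand partner with the charges on it, `[CH2:6]=[N+:2](C)[N-:4]C(=O)C(F)(F)F`: N2 carries a methyl group and a positive charge and is double-bonded to the methylene carbon C6, and its neighbour N4 carries a negative charge and a trifluoroacetyl group. Beside it on the left-hand side stands an alkyne, with a hydrogen on C5 and the varied group on C7. On the right-hand side each reaction has one neutral molecule, built around a five-membered ring of N2, C6, C5, C7 and N4. Two bonds are new in both reactions: C6-C5 forms and N4-C7 forms. C6-N2 drops to a single bond, C5-C7 drops to a double bond, and the two formal charges are gone. The changed group is the substituent on C7. In the cyanomethyl member it is a methylene carrying a cyano group; in the 3-chlorophenyl member it is a benzene ring with a chlorine meta to the ring carbon joined to C7. On both sides the group sits directly on C7, one of the atoms whose bonds change: on the left-hand side on an alkyne carbon, on the right-hand side on a ring carbon of the new carbon-carbon double bond. The cyano group and the chlorine stand further off.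

Reaction energies are ranked with their signs, the more negative being the lower, and not ranked at 1.0 kcal/mol or less apart; reactants and products keep the structures optimised at B3LYP-D3(BJ)/def2-SVP, at whichever level their energy is computed; what is compared throughout is the electronic reaction energy in the gas phase; both reaction energies are defined alike: the difference between the separate, relaxed molecules of the two sides, with the left-hand side subtracted.

For the reaction energy at M06-2X/def2-TZVP the calculation returns -58.2 kcal/mol for the cyanomethyl member and -54.7 kcal/mol for the 3-chlorophenyl member; the cyanomethyl member's reaction energy is the lower of the two, by 3.5 kcal/mol.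

At ωB97M-V/def2-TZVP, -61.7 kcal/mol is computed as the reaction energy of the cyanomethyl member, -58.6 kcal/mol as that of the 3-chlorophenyl member: a difference of 3.1 kcal/mol, and the cyanomethyl member lies lower.

Subtracting the cyanomethyl member's reaction energy from the 3-chlorophenyl member's gives the energy of a formal exchange: the 3-chlorophenyl member's reaction forwards, the cyanomethyl member's backwards.

From M06-2X/def2-TZVP to ωB97M-V/def2-TZVP, -3.5 kcal/mol is the shift of the cyanomethyl member's reaction energy and -3.9 kcal/mol that of the 3-chlorophenyl member's; with its sign, the difference is +3.5 kcal/mol before and +3.1 kcal/mol after the change, 0.4 kcal/mol apart.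

For 263 counted pairs from 257 reactions of the class, one reaction energy shifts by 3.2 kcal/mol and a pair's difference by 0.3 kcal/mol (median sizes); in eight pairs out of ten the difference changes by 0.6 kcal/mol at most; 212 pairs can be ranked at M06-2X/def2-TZVP, and at ωB97M-V/def2-TZVP the ranking is unchanged in 202, reversed in none and lost, as too close, in 10; this pair was itself counted for the class.

Looking ahead to the next pair of this class, take the difference at ωB97M-V/def2-TZVP to be its value at M06-2X/def2-TZVP: within 0.6 kcal/mol of that value eight times out of ten; in 202 of the 212 ranked pairs the lower member stays the same; a difference changes by 0.3 kcal/mol in the median, a reaction energy on its own shifts by 3.2 kcal/mol: at least twice as much; the accuracy of either level is not what these counts test.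

In this pair the difference changes by 0.4 kcal/mol, within the rule's 0.6 kcal/mol; at M06-2X/def2-TZVP as at ωB97M-V/def2-TZVP, the lower reaction energy belongs to the cyanomethyl member.

How often such an estimate holds was counted on some computed cases of the class; for further cases it may hold less often.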